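In `CN(C)C(=O)[C:6]1=[CH:1]CCC1` a dimethylamide group sits on C6, one end of the C1-C6 double bond, and C1 at the other end carries a single hydrogen; both atoms belong to a five-membered carbocycle. The partner `[N-:4]=[N+:9]=[O:8]` is a chain of three atoms, with N9 in the middle, N4 at one terminus and O8 at the other, and with a negative formal charge on N4 and a positive one on N9. The two molecules meet as `[N-:4]=[N+:9]=[O:8].CN(C)C(=O)[C:6]1=[CH:1]CCC1>>CN(C)C(=O)[C@:6]12CCC[C@H:1]1[O:8][N:9]=[N:4]2`. As drawn, from left to right, this step is a 1,3-dipolar cycloaddition of nitrous oxide to an alkene. The bonds O8-C1 and N4-C6 form, so a five-membered ring of C1, C6, N4, N9 and O8 closes onto the carbocycle. C1-C6 drops to a single bond, and O8-N9 drops to a single bond.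

The saddle point of this step and the minima on both sides were optimised at B3LYP-D3(BJ)/def2-SVP in the gas phase. At that saddle point the reacting atoms form a ring of five atoms, and the carbonyl group on C6 is s-cis, its oxygen on the same side of its bond to C6 as the double bond C1-C6. How high does the saddle point stand above the separated molecules, what does the reaction energy come to, and how far do both numbers differ from one level of theory to another on these geometries?

Unless the sentence names something else, read every energy as electronic energy at B3LYP-D3(BJ)/def2-SVP in the gas phase and every barrier as measured from the separated molecules. For the climb to the saddle point, the calculation gives a barrier of 21.7 kcal/mol above the separated molecules, in electronic energy at B3LYP-D3(BJ)/def2-SVP in the gas phase. For the whole step it yields a reaction energy that comes to -12.1 kcal/mol between the separate, relaxed molecules of the two sides, in electronic energy at B3LYP-D3(BJ)/def2-SVP in the gas phase.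

Three other levels are single points on those geometries, taken here one functional after another and then one basis set after another. The first single point yields a barrier of 30.4 kcal/mol above the separated molecules, in electronic energy at M06-2X/def2-TZVP//B3LYP-D3(BJ)/def2-SVP in the gas phase. Between the two sides it yields a reaction energy that comes to -13.5 kcal/mol between the separate, relaxed molecules of the two sides, in electronic energy at M06-2X/def2-TZVP//B3LYP-D3(BJ)/def2-SVP in the gas phase. In electronic energy in the gas phase, the change from B3LYP-D3(BJ)/def2-SVP to M06-2X/def2-TZVP//B3LYP-D3(BJ)/def2-SVP raises the barrier, counted from the separated molecules, by 8.7 kcal/mol. The second single point, with the same basis set under another functional, yields a barrier of 30.9 kcal/mol above the separated molecules, in electronic energy at ωB97X-D/def2-TZVP//B3LYP-D3(BJ)/def2-SVP in the gas phase. Between the two sides it yields a reaction energy that comes to -10.9 kcal/mol between the separate, relaxed molecules of the two sides, in electronic energy at ωB97X-D/def2-TZVP//B3LYP-D3(BJ)/def2-SVP in the gas phase. In electronic energy in the gas phase, the change from B3LYP-D3(BJ)/def2-SVP to ωB97X-D/def2-TZVP//B3LYP-D3(BJ)/def2-SVP raises the barrier, counted from the separated molecules, by 9.2 kcal/mol. The third single point keeps that functional under another basis set and yields a barrier of 27.1 kcal/mol above the separated molecules, in electronic energy at ωB97X-D/6-311+G(d,p)//B3LYP-D3(BJ)/def2-SVP in the gas phase. Between the two sides it yields a reaction energy that comes to -14.6 kcal/mol between the separate, relaxed molecules of the two sides, in electronic energy at ωB97X-D/6-311+G(d,p)//B3LYP-D3(BJ)/def2-SVP in the gas phase. In electronic energy in the gas phase, the change from B3LYP-D3(BJ)/def2-SVP to ωB97X-D/6-311+G(d,p)//B3LYP-D3(BJ)/def2-SVP raises the barrier, counted from the separated molecules, by 5.4 kcal/mol.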